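`C/[N:1]=[CH:4]/[CH:2]=[C:3](/c1cccc([N+](=O)[O-])c1)[CH3:5]>>C[NH:1]/[CH:4]=[CH:2]\[C:3](c1cccc([N+](=O)[O-])c1)=[CH2:5]`

`C/[N:1]=[CH:4]/[CH:2]=[C:3](/C1CCCC1)[CH3:5]>>C[NH:1]/[CH:4]=[CH:2]\[C:3](C1CCCC1)=[CH2:5]`

Taken from left to right as drawn, each of the two reactions is a [1,5] sigmatropic shift of hydrogen from a methyl group, cis to the imine carbon and facing the lone pair of nitrogen, to the nitrogen of a 1-azadiene, giving a dienamine.

Both reactions share one chain of four heavy atoms, N1, C4, C2 and C3, with a methyl group on N1 and the carbon C5 on C3. The left-hand side of each reaction is an azadiene whose methyl carbon C5 carries H5. The right-hand side is a dienamine with the former H5 on N1 and C5 as a methylene end. H5-N1 forms and H5-C5 breaks. C5-C3 rises to a double bond and C2-C4 rises to a double bond, while C3-C2 drops to a single bond and C4-N1 drops to a single bond.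

The one group that is changed is the substituent on C3, an atom whose bonds change. The 3-nitrophenyl member carries a benzene ring there, bonded through one ring carbon, and its nitro group stands meta to that carbon, further off from the reacting atoms. The cyclopentyl member carries a saturated ring, also bonded through one ring carbon. On the left-hand side C3 holds the group beside its double bond to C2 and its single bond to C5; on the right-hand side it holds the group beside its single bond to C2 and its double bond to C5.

The reaction energies compared come from the single level B3LYP-D3(BJ)/def2-SVP, for the gas phase; a reaction energy is, for both members, the difference between the reactant and the product, each at its lowest located minimum, left-hand side subtracted from right-hand side; the same structures, optimised at B3LYP-D3(BJ)/def2-SVP, are used for both kinds of energy, and the harmonic frequencies come from that level; lower means more negative or less positive, and a lower member is named only where the two differ by more than 1.0 kcal/mol; in the free energies the temperature is 298.15 K and each molecule is an ideal gas at 1 atm.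

The reaction energies in electronic energy are 2.0 kcal/mol (the 3-nitrophenyl member) and 4.3 kcal/mol (the cyclopentyl member): the 3-nitrophenyl member is lower in reaction energy by 2.3 kcal/mol.

In free energy, 3.0 kcal/mol is computed as the reaction energy of the 3-nitrophenyl member, 5.1 kcal/mol as that of the cyclopentyl member: a difference of 2.1 kcal/mol, and the 3-nitrophenyl member lies lower.

The difference, the cyclopentyl member's reaction energy less the 3-nitrophenyl member's, is itself a reaction energy: that of a formal exchange, the cyclopentyl member's reaction run forwards and the 3-nitrophenyl member's run backwards.

From electronic energy to free energy, +1.0 kcal/mol is the shift of the 3-nitrophenyl member's reaction energy and +0.8 kcal/mol that of the cyclopentyl member's; that takes the difference from +2.3 kcal/mol to +2.1 kcal/mol: a change of 0.2 kcal/mol.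

From 120 reactions of this class 146 pairs were formed and counted: one reaction energy shifts by 1.1 kcal/mol and a pair's difference by 0.5 kcal/mol (median sizes); in eight pairs out of ten the difference changes by 0.9 kcal/mol at most; a lower member can be named in electronic energy in 95 pairs: in free energy the same member is lower in 80, the other in none, and the call is too close in 15; the pairs counted for the class include this pair.

On a further pair from this class, carry the difference in electronic energy over unchanged; eight times out of ten the difference in free energy lies within 0.9 kcal/mol of that; the lower member stays the lower in 80 of 95 pairs that can be ranked; one reaction energy alone shifts by 1.1 kcal/mol in the median, at least double the 0.5 kcal/mol of a difference; the counts compare one setting with the other and give no verdict on the harmonic treatment.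

Held against that rule, this pair's difference changes by 0.2 kcal/mol, within the rule's 0.9 kcal/mol; in electronic energy as in free energy, the lower reaction energy belongs to the 3-nitrophenyl member.

How often such an estimate holds was counted on some computed cases of the class; for further cases it may hold less often.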